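You have one step in front of you, so start with what the drawing shows, the groups that sit on or next to its reacting atoms: `[H]/N=[CH:6]\[CH:2]=O.C/[CH:5]=[CH:7]\N>>[H]/N=[CH:6]\[CH:7](N)[CH:5](C)[CH:2]=O`. Its class: steps of two public data sets, computed anew, in which bonds between the same elements form, break and change their order in the same pattern.

What is the molecule on the left? It is `[H]/N=[CH:6]\[CH:2]=O`, a chain of two carbons with an imine at one end and an aldehyde at the other. C6 is the imine carbon: it carries one hydrogen and a double bond to a nitrogen, and that nitrogen bears a hydrogen of its own. C2 is the aldehyde carbon: it carries one hydrogen and a double bond to oxygen. A single bond, C2-C6, joins the two.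

And the partner? It is `C/[CH:5]=[CH:7]\N`, an alkene. C7 bears an amino group and one hydrogen, C5 bears a methyl group and one hydrogen, and the double bond C7-C5 joins them.

Which bonds have to change? Read the carbon skeletons. On the left of the arrow C2 and C6 are neighbours. On the right they stand at the two ends of a chain of four carbons, with C7 and C5 between them. So C2-C6 breaks, C7-C6 forms, C5-C2 forms, and C7-C5 drops to a single bond. At the saddle point, C2, C6, C7 and C5 make up a ring of four atoms.

What is new in the product, `[H]/N=[CH:6]\[CH:7](N)[CH:5](C)[CH:2]=O`? C7 now bears the imine carbon C6 beside its amino group, and C5 now bears the aldehyde carbon C2 beside its methyl group.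

On geometries from B3LYP-D3(BJ)/def2-SVP throughout: electronic energies in the gas phase, with barriers from the separated molecules. The barrier of this step: 46.5 kcal/mol at B3LYP/def2-SVP; 39.8 kcal/mol at B3LYP-D3(BJ)/def2-SVP; the move, -6.7 kcal/mol. Over 189 steps of the class, computed alike, that change has a median of -7.1 kcal/mol; its middle eight tenths run from -8.6 kcal/mol to -5.6 kcal/mol: this step lies inside that span. In eight of ten or more of these steps the class's median, added to the barrier at B3LYP/def2-SVP, gave the barrier at B3LYP-D3(BJ)/def2-SVP to within 1.5 kcal/mol: on a next step of the class computed alike allow for that much. For this step too the sum came within the allowance: 39.4 kcal/mol, 0.4 kcal/mol from its barrier at B3LYP-D3(BJ)/def2-SVP; with nothing added the two barriers lie 6.7 kcal/mol apart; this step is itself among the 189 steps counted.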